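`CC[C:5](C)=[N+:7]=[N-:4].C1COC([C:9]#[CH:3])O1`

The ring of atoms in which the bonds change holds five atoms at the saddle point: C5, N7, N4, C3 and C9. These atoms belong to the reaction as drawn: `CC[C:5](C)=[N+:7]=[N-:4].C1COC([C:9]#[CH:3])O1>>CC[C@:5]1(C)[N:7]=[N:4][CH:3]=[C:9]1C1OCCO1`.

As drawn, from left to right, this step is a 1,3-dipolar cycloaddition of a diazo compound to an alkyne.

Which bonds must change? On the left, C5 carries a methyl group and an ethyl group and is joined to N7, and N7 is joined to the terminal nitrogen N4. In the other partner, C3 is the alkyne carbon that bears hydrogen, while C9 bears a ring of three carbons and two oxygens. Two bonds form. The new bond C5-C9 joins the carbon of the diazo unit to the substituted alkyne carbon, and the new bond N4-C3 joins the terminal nitrogen to the alkyne carbon that bears hydrogen. C5-N7 drops to a single bond. C9-C3 is drawn triple on the left and double on the right.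

Where do the structures for the energies come from? The saddle point and the minima on both sides were optimised at B3LYP-D3(BJ)/def2-SVP in gas phase, and every other level here is a single point on those geometries. What follows is electronic energy at B3LYP-D3(BJ)/def2-SVP in the gas phase, with each barrier counted from the complex of the two partners, wherever nothing else is named.

What does going from the geometry's own level to each of the others do to the barrier? Three of the other levels keep the basis set of the geometry's level. In that group, from B3LYP-D3(BJ)/def2-SVP to B3LYP/def2-SVP//B3LYP-D3(BJ)/def2-SVP the barrier, counted from the complex of the two partners, rises by 3.1 kcal/mol; both barriers are in electronic energy in the gas phase. Next in the group, from B3LYP-D3(BJ)/def2-SVP to PBE0-D3(BJ)/def2-SVP//B3LYP-D3(BJ)/def2-SVP the barrier, counted from the complex of the two partners, falls by 1.1 kcal/mol; both barriers are in electronic energy in the gas phase. The third member of the group completes it: from B3LYP-D3(BJ)/def2-SVP to ωB97X-D/def2-SVP//B3LYP-D3(BJ)/def2-SVP the barrier, counted from the complex of the two partners, rises by 2.1 kcal/mol; both barriers are in electronic energy in the gas phase. One level remains, with a basis set of its own, and from B3LYP-D3(BJ)/def2-SVP to ωB97M-V/def2-TZVP//B3LYP-D3(BJ)/def2-SVP the barrier, counted from the complex of the two partners, rises by 1.5 kcal/mol; both barriers are in electronic energy in the gas phase.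

How high, then, is the barrier itself at each level? The calculation finds a barrier of 13.6 kcal/mol above the complex of the two partners, in electronic energy at B3LYP-D3(BJ)/def2-SVP in the gas phase. Next in the same order stands a barrier of 16.7 kcal/mol above the complex of the two partners, in electronic energy at B3LYP/def2-SVP//B3LYP-D3(BJ)/def2-SVP in the gas phase. Then comes a barrier of 12.5 kcal/mol above the complex of the two partners, in electronic energy at PBE0-D3(BJ)/def2-SVP//B3LYP-D3(BJ)/def2-SVP in the gas phase. The third single point in the group yields a barrier of 15.7 kcal/mol above the complex of the two partners, in electronic energy at ωB97X-D/def2-SVP//B3LYP-D3(BJ)/def2-SVP in the gas phase. The remaining level gives a barrier of 15.1 kcal/mol above the complex of the two partners, in electronic energy at ωB97M-V/def2-TZVP//B3LYP-D3(BJ)/def2-SVP in the gas phase.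

What energy lies between the two ends of the path? At one end stand the two partners as a complex, and at the other the closed ring with C5 carrying its methyl and ethyl groups. The geometry's own level has a reaction energy of -52.9 kcal/mol between the minima at the two ends of the path, in electronic energy at B3LYP-D3(BJ)/def2-SVP in the gas phase. Next stands a reaction energy of -49.6 kcal/mol between the minima at the two ends of the path, in electronic energy at B3LYP/def2-SVP//B3LYP-D3(BJ)/def2-SVP in the gas phase. Then comes a reaction energy of -62.1 kcal/mol between the minima at the two ends of the path, in electronic energy at PBE0-D3(BJ)/def2-SVP//B3LYP-D3(BJ)/def2-SVP in the gas phase. The third single point in the group yields a reaction energy of -59.9 kcal/mol between the minima at the two ends of the path, in electronic energy at ωB97X-D/def2-SVP//B3LYP-D3(BJ)/def2-SVP in the gas phase. The remaining level gives a reaction energy of -57.6 kcal/mol between the minima at the two ends of the path, in electronic energy at ωB97M-V/def2-TZVP//B3LYP-D3(BJ)/def2-SVP in the gas phase.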